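The frontier orbital energies open the analysis of the reaction `O=[C:7]=[C:6](Cl)Cl.CC(C)(F)[C:2]#[CH:1]>>CC(C)(F)[C:2]1=[CH:1][C:6](Cl)(Cl)[C:7]1=O`, in which partner A is `O=[C:7]=[C:6](Cl)Cl`, which bears C6 and C7, and partner B is `[CH:1]#[C:2]C(C)(C)F`, which bears C1 and C2. Partner A has the HOMO of partner A at -6.5 eV at B3LYP-D3(BJ)/def2-SVP and the LUMO of partner A at -2.6 eV at B3LYP-D3(BJ)/def2-SVP. Partner B has the HOMO of partner B at -7.7 eV at B3LYP-D3(BJ)/def2-SVP and the LUMO of partner B at 0.5 eV at B3LYP-D3(BJ)/def2-SVP. Which occupied orbital faces the nearer empty orbital on the other partner? The gap from the HOMO of partner A to the LUMO of partner B at B3LYP-D3(BJ)/def2-SVP, 7.0 eV, is larger than the gap from the HOMO of partner B to the LUMO of partner A at B3LYP-D3(BJ)/def2-SVP, 5.1 eV.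

The step drawn here, read from left to right, is a [2+2] cycloaddition of a ketene with an alkyne to a cyclobutenone. In partner A, C7 carries the oxygen and is doubly bonded to C6, which carries two chlorine atoms. In partner B, C1 is the terminal alkyne carbon and carries one hydrogen, while C2 carries a carbon with one fluorine and two methyl groups. Two bonds form, C6-C1 and C7-C2, and a four-membered ring closes. C6-C7 drops to a single bond, and C2-C1, drawn as a triple bond in partner B, stands as a double bond in the ring. Do the two new bonds grow at one pace, and how far has each come at the saddle point?

The optimised saddle point, with a single imaginary frequency of 235i cm-1, has C6-C1 at 2.83 Å and C7-C2 at 1.79 Å at the transition state. The path ends with C6-C1 at 1.51 Å at the product end of the path and C7-C2 at 1.50 Å. For the electronic picture, the charges are IAO charges and the bond orders are of Wiberg's kind, in the IAO basis, at B3LYP-D3(BJ)/def2-SVP. The new bonds appear as C6-C1 with a bond order of 0.12 at the transition state and C7-C2 with a bond order of 0.48, and the two drawn multiple bonds as C6-C7 with a bond order of 1.44 and C2-C1 with a bond order of 2.36. At the transition state, C7-C2 is further along than C6-C1: C6-C1 stands at 12% of its change in bond order at the transition state, and C7-C2 stands at 48% of its change in bond order. The step has a synchronicity of 0.39 at the transition state. Where does this point lie between the two ends of the path? The two forming bonds have made 30% of their change in bond order on average at the transition state, and the saddle point is early.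

Which motion carries the system across the saddle point? Of the stretching of the two forming bonds in the imaginary mode, C7-C2 makes up 99%. Which partner passes electrons to the other on the way there? Partner B has given up 0.27 e of charge at the transition state, and partner A has taken up 0.27 e of charge at the transition state. At the terminal carbon, the calculation sets C1 with a charge of -0.22 e at the reactant end of the path beside C1 with a charge of -0.08 e at the transition state.

How high is the climb, and where does the step end? For the energies, here the level is ωB97M-V/def2-TZVP//B3LYP-D3(BJ)/def2-SVP in the gas phase, energies are told in free energy (low modes after Grimme, 1 atm) and a barrier is measured from the complex of the two partners, save where something else is named. The calculation gives a 22.6 kcal/mol barrier at ωB97M-V/def2-TZVP//B3LYP-D3(BJ)/def2-SVP in the gas phase, in free energy (low modes after Grimme, 1 atm), above the complex of the two partners. The path from the complex to the ring closes with a -49.4 kcal/mol reaction energy at ωB97M-V/def2-TZVP//B3LYP-D3(BJ)/def2-SVP in the gas phase, in free energy (low modes after Grimme, 1 atm), between the minima at the two ends of the path.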